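Notes on `CC(=O)c1ccc([C:9](C)(C)[C:6](=[O:1])[N-:5][Br:8])cc1>>CC(=O)c1ccc([C:9](C)(C)[N:5]=[C:6]=[O:1])cc1.[Br-:8]`. Bonds to track: C9-N5 forms, C9-C6 breaks, N5-Br8 breaks. C9 carries two methyl groups and a benzene ring with an acetyl group at the para position. On the left C9 is bonded to the carbonyl carbon C6, and on the right it is bonded to N5. C6 stays attached to O1 and N5 in both structures, and C6-N5 rises to a double bond. The formal negative charge on N5 on the left ends up on Br8 on the right, as a free bromide ion. The acetyl group is drawn alike on both sides.

The step drawn here, read from left to right, is a Hofmann rearrangement of an N-haloamide anion to an isocyanate and a halide ion.

So what do I write down as "the barrier" of this step? How high does the saddle point stand above the reactant, how far does the number move with the kind of energy, and how far with the level or the medium?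

The convention for these notes: here the level is ωB97M-V/def2-TZVP//B3LYP-D3(BJ)/ma-def2-SVP (with p functions on hydrogen) in a conductor-like polarizable continuum model of water, energies are told in electronic energy and a barrier is measured from the reactant at its lowest located minimum, save where something else is named; the geometries were optimised in that medium too. Bare electronic energy is the starting point, and the calculation gives a 19.9 kcal/mol barrier at ωB97M-V/def2-TZVP//B3LYP-D3(BJ)/ma-def2-SVP (with p functions on hydrogen) in a conductor-like polarizable continuum model of water, in electronic energy, above the reactant at its lowest located minimum. The next rung is zero-point energy, with an 18.2 kcal/mol barrier at ωB97M-V/def2-TZVP//B3LYP-D3(BJ)/ma-def2-SVP (with p functions on hydrogen) in a conductor-like polarizable continuum model of water, in electronic energy with zero-point energy, above the reactant at its lowest located minimum. Then comes enthalpy, with an 18.5 kcal/mol barrier at ωB97M-V/def2-TZVP//B3LYP-D3(BJ)/ma-def2-SVP (with p functions on hydrogen) in a conductor-like polarizable continuum model of water, in enthalpy, above the reactant at its lowest located minimum. The harmonic free energy comes out as a 17.6 kcal/mol barrier at ωB97M-V/def2-TZVP//B3LYP-D3(BJ)/ma-def2-SVP (with p functions on hydrogen) in a conductor-like polarizable continuum model of water, in free energy (harmonic, 1 atm), above the reactant at its lowest located minimum. Treating the low modes after Grimme gives a 17.8 kcal/mol barrier at ωB97M-V/def2-TZVP//B3LYP-D3(BJ)/ma-def2-SVP (with p functions on hydrogen) in a conductor-like polarizable continuum model of water, in free energy (low modes after Grimme, 1 atm), above the reactant at its lowest located minimum.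

The standard state of a free energy is the reference concentration or pressure at which each dissolved species is taken to be present. The harmonic treatment, on the other standard state, carries a 17.6 kcal/mol barrier at ωB97M-V/def2-TZVP//B3LYP-D3(BJ)/ma-def2-SVP (with p functions on hydrogen) in a conductor-like polarizable continuum model of water, in free energy (harmonic, 1 M), above the reactant at its lowest located minimum. The low-mode treatment there carries a 17.8 kcal/mol barrier at ωB97M-V/def2-TZVP//B3LYP-D3(BJ)/ma-def2-SVP (with p functions on hydrogen) in a conductor-like polarizable continuum model of water, in free energy (low modes after Grimme, 1 M), above the reactant at its lowest located minimum.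

The same rungs can also be noted as shifts. Going from electronic energy to electronic energy with zero-point energy at B3LYP-D3(BJ)/ma-def2-SVP (with p functions on hydrogen) in a conductor-like polarizable continuum model of water lowers the barrier, counted from the reactant at its lowest located minimum, by 1.7 kcal/mol. Next, going from electronic energy to enthalpy at B3LYP-D3(BJ)/ma-def2-SVP (with p functions on hydrogen) in a conductor-like polarizable continuum model of water lowers the barrier, counted from the reactant at its lowest located minimum, by 1.4 kcal/mol. And on this list, going from electronic energy to free energy (low modes after Grimme, 1 atm) at B3LYP-D3(BJ)/ma-def2-SVP (with p functions on hydrogen) in a conductor-like polarizable continuum model of water lowers the barrier, counted from the reactant at its lowest located minimum, by 2.1 kcal/mol.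

Now freeze the structures and change the functional and the basis set. Level after level on the same structures (the saddle point and the minima on both sides, from B3LYP-D3(BJ)/ma-def2-SVP (with p functions on hydrogen)), the barrier in electronic energy above the reactant at its lowest located minimum in a conductor-like polarizable continuum model of water reads 13.5 kcal/mol at B3LYP-D3(BJ)/ma-def2-SVP (with p functions on hydrogen), 12.2 kcal/mol at B3LYP-D3(BJ)/def2-TZVP, 19.2 kcal/mol at ωB97X-D/def2-TZVP and 19.9 kcal/mol at ωB97M-V/def2-TZVP.

One setting remains, the surrounding medium, with the structures still fixed. How far does it move the barrier of the isolated molecule? The barrier, counted from the reactant at its lowest located minimum, falls by 2.5 kcal/mol on the way from the gas phase into a conductor-like polarizable continuum model of dichloromethane, at B3LYP-D3(BJ)/ma-def2-SVP (with p functions on hydrogen), both on the geometries optimised in a conductor-like polarizable continuum model of water, in electronic energy. For a second continuum, the barrier, counted from the reactant at its lowest located minimum, falls by 3.1 kcal/mol on the way from the gas phase into a conductor-like polarizable continuum model of acetonitrile, at B3LYP-D3(BJ)/ma-def2-SVP (with p functions on hydrogen), both on the geometries optimised in a conductor-like polarizable continuum model of water, in electronic energy. For the medium of the geometries themselves, the barrier, counted from the reactant at its lowest located minimum, falls by 3.2 kcal/mol on the way from the gas phase into a conductor-like polarizable continuum model of water, at B3LYP-D3(BJ)/ma-def2-SVP (with p functions on hydrogen), both on the geometries optimised in a conductor-like polarizable continuum model of water, in electronic energy.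

Where does the step lead? The step has a reaction energy of -42.3 kcal/mol at ωB97M-V/def2-TZVP//B3LYP-D3(BJ)/ma-def2-SVP (with p functions on hydrogen) in a conductor-like polarizable continuum model of water, in electronic energy, between the minima at the two ends of the path. The path also shows a reaction energy of -45.1 kcal/mol at B3LYP-D3(BJ)/ma-def2-SVP (with p functions on hydrogen) in a conductor-like polarizable continuum model of water, in electronic energy, between the minima at the two ends of the path.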